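Which groups sit on the reacting atoms? The step is drawn as `CO/[C:8](=[N:5]\C)[N-:3][N+:9]#[C:2]c1ccc(Cl)cc1>>CO[c:8]1[n:5](C)[c:2](-c2ccc(Cl)cc2)[n:9][n:3]1`. As drawn, from left to right, this step is a ring closure of an N-imidoyl nitrile imine to a 4H-1,2,4-triazole.

What does the reactant carry along its chain? It is an open chain of five atoms, with substituents on three of them. At one end, C2 bears a para-chlorophenyl group and has a triple bond to N9, which carries the formal positive charge. N9 is bonded to N3, which carries the formal negative charge. These three atoms make up the nitrile imine unit. N3 is bonded to C8, the imidoyl carbon, which bears a methoxy group and has a double bond to N5. At the other end of the chain, N5 bears a methyl group.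

Which bond is new? C2-N5 forms. It joins the carbon that bears the aryl group to the nitrogen that bears the methyl group, and it closes the chain on itself.

What becomes of the bonds inside the chain? With the product drawn in alternating single and double bonds, C8-N5 drops to a single bond and N3-C8 rises to a double bond. C2-N9, a triple bond in the reactant, is a double bond in the product.

What is new in the product? It has a five-membered ring of two carbons and three nitrogens, and both formal charges are gone. N5 now bears the methyl group and two ring carbons, C2 and C8, while C2 bears the aryl group, N5 and N9.

In this class one molecule passes through the saddle point; level, geometries and harmonic frequencies: B3LYP-D3(BJ)/def2-SVP; an ideal gas, 298.15 K, 1 atm; barriers count from the reactant at its lowest located minimum. The Gibbs free energy of activation is the electronic barrier plus the changes in zero-point energy and thermal enthalpy, plus the entropy term, which is minus the temperature times the change in entropy. This step's correction, -0.1 kcal/mol, is the barrier in free energy, 5.5 kcal/mol, less the electronic barrier, 5.6 kcal/mol. 65 of this class's steps give a median correction of +0.6 kcal/mol; their middle four fifths span 0.0 kcal/mol to +1.2 kcal/mol; the step told here lies under that range. The rule to carry over: electronic barrier plus 0.6 kcal/mol gives the barrier in free energy, within 0.6 kcal/mol for at least four in five counted steps. Applied here the rule yields 6.2 kcal/mol, the calculation 5.5 kcal/mol; that leaves 0.7 kcal/mol, which is outside the margin.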